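What actually sits beside the atoms that react? In `CS[C:8]1=[CH:3][C@H:10]2[C:11](Cl)=[CH:2][C@@H:5]1[C:9](=O)[O:6]2` the methylthio group stands on C8, the neighbour of C5, and the chlorine stands on C11, the neighbour of C10. C5 and C10 are the bridgeheads, and the bridge between them runs through C9, with its carbonyl oxygen, and O6. The reactant draws C8-C3 and C2-C11 as double bonds. The whole step, as drawn, is `CS[C:8]1=[CH:3][C@H:10]2[C:11](Cl)=[CH:2][C@@H:5]1[C:9](=O)[O:6]2>>O=[C:9]=[O:6].CS[c:8]1[cH:5][cH:2][c:11](Cl)[cH:10][cH:3]1`. As drawn, from left to right, this step is a retro-Diels-Alder loss of carbon dioxide from the bicyclic adduct of a 2-pyrone and an alkyne.

Which bonds must go? The drawing settles that: C5-C9 and C10-O6 break, and no bond forms. C9 departs with O6 as carbon dioxide, and the methylthio group and the chlorine end up on a benzene ring.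

The forecaster reasoned that a benzene ring and a very stable small molecule should supply a large driving force, so the barrier should stay moderate. The forecaster reasoned that C10-O6 was the weaker and more polarisable bond, so that bond should stretch first and C5-C9 should lag. The forecaster expected a central transition state because the bonds should need to stretch before the stabilisation of the new ring was felt. The forecaster concluded that the path should run in a single stage.

Now to the test, and first the conventions: unless something else is named, an energy here is an electronic energy at B3LYP-D3(BJ)/def2-SVP in the gas phase, and a barrier is counted from the minimum at the reactant end of the path. Bonds get the same care: the bond orders are of Wiberg's kind, in the IAO basis.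

How high is the pass that C5-C9 and C10-O6 must cross? The calculation gives a barrier in electronic energy above the minimum at the reactant end of the path at ωB97M-V/def2-TZVP//B3LYP-D3(BJ)/def2-SVP in the gas phase that comes to 17.9 kcal/mol. Beside it stands a barrier in electronic energy above the minimum at the reactant end of the path at B3LYP-D3(BJ)/def2-SVP in the gas phase that comes to 12.7 kcal/mol. The blind forecast of 28.0 kcal/mol for the barrier in electronic energy above the minimum at the reactant end of the path at B3LYP-D3(BJ)/def2-SVP in the gas phase lies 15.3 kcal/mol over the calculated value.

Where on the way does that pass stand? The transition state lies at 33% of the stretch of the path in which the bonds change. The blind forecast that the transition state would be central does not hold: judged by how far the bond changes have come at the transition state, 36% on average (under 40% early, over 60% late), the transition state is early; the per cent of the stretch says where it lies on the way, which is another measure.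

Do C10-O6 and C5-C9 give way as one, or does one trail the other? The blind forecast that C10-O6 would change before C5-C9 along the path holds: along the path C5-C9 lags behind C10-O6. C10-O6 reaches half of its change at 33% of the stretch of the path in which the bonds change, and C5-C9 reaches half of its change at 55% of that stretch.

And the shape of the whole path? The blind forecast that the path would run in one stage holds: the path has a single stage.

Further along, what is left of C10-O6 and C5-C9? At 49% of the stretch of the path in which the bonds change the electronic energy at B3LYP-D3(BJ)/def2-SVP in the gas phase is 9.0 kcal/mol above the minimum at the reactant end of the path, with C5-C9 at 1.82 Å (bond order 0.52), C10-O6 at 2.09 Å (0.23).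

Is anything left of C5-C9 and C10-O6 at the far side of the stretch? At 96% of that stretch the energy is -26.6 kcal/mol, with C5-C9 at 2.33 Å (bond order 0.09), C10-O6 at 2.42 Å (0.02).

At 96% of that stretch the path is not yet at its end: the energy there lies 27.7 kcal/mol above the minimum at the product end of the path. The step carries a -54.3 kcal/mol reaction energy in electronic energy between the minima at the two ends of the path at B3LYP-D3(BJ)/def2-SVP in the gas phase.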